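How far does the barrier of this step differ between two kinds of calculation on one set of geometries, does the step go with its class, and what allowance does a next step of the class need? The step as drawn is `C[C:1](C)([CH3:2])[CH2:4][CH:9]=[O:5]>>C[C:1](C)=[CH2:2].[OH:5][CH:9]=[CH2:4]`. In this step, as in every member of its class, a hydrogen-oxygen bond forms, a carbon-carbon bond breaks, a carbon-hydrogen bond breaks, two carbon-carbon single bonds become double bonds and a carbon-oxygen double bond becomes a single bond; the members are steps that start from one molecule, all from two public data sets and recomputed here. The sorting looks at the changing bonds and at which of them share an atom, at nothing beyond in the molecule; the members hold up to 10 non-hydrogen atoms.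

The reactant `C[C:1](C)([CH3:2])[CH2:4][CH:9]=[O:5]` is an aldehyde with a tert-butyl group on the carbon next to the carbonyl carbon. C1 is the quaternary centre of that tert-butyl group: it bears two unlabelled methyl groups, the methyl carbon C2 with its hydrogen H2, and the methylene carbon C4. C4 is bonded to the aldehyde carbon C9, which carries one hydrogen and the double bond to O5. The C2-H2 bond breaks and the O5-H2 bond forms, with H2 passing from the methyl carbon to the aldehyde oxygen. The C1-C4 bond breaks, and one molecule becomes two. At the saddle point the reacting atoms C1, C2, H2, O5, C9 and C4 form a ring of six atoms. C1-C2 rises to a double bond, which gives isobutene, `C=C(C)C`. C4-C9 rises to a double bond and C9-O5 drops to a single bond, which gives vinyl alcohol, `[CH2:4]=[CH:9][OH:5]`, with a hydroxyl group on C9 and a methylene end at C4.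

Gas phase, electronic energies, barriers from the minimum at the reactant end of the path; the geometries come from B3LYP-D3(BJ)/def2-SVP. At M06-2X/def2-TZVP this step's barrier is 57.9 kcal/mol, at ωB97M-V/def2-TZVP 59.6 kcal/mol: a move by +1.7 kcal/mol. Over 32 steps of the class, computed alike, that change has a median of +2.1 kcal/mol; its middle eight tenths run from +1.1 kcal/mol to +2.7 kcal/mol: this step lies inside that span. For a next step computed alike expect the barrier at ωB97M-V/def2-TZVP within 1.0 kcal/mol of its barrier at M06-2X/def2-TZVP plus the class's median: eight of ten or more of the counted steps lay inside. This step's own two misses: 1.7 kcal/mol with nothing added, 0.4 kcal/mol with the median added (60.0 kcal/mol against 59.6 kcal/mol); the second is within the allowance. This step is one of the 32 steps counted.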